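The hydrogen member: `[CH:9]#[N+:3][CH2-:5].C[C:7](C)=[N:4]C(F)(F)F>>C[C:7]1(C)[CH:9]=[N:3][CH2:5][N:4]1C(F)(F)F`

The ethyl member: `CC[C:9]#[N+:3][CH2-:5].C[C:7](C)=[N:4]C(F)(F)F>>CC[C:9]1=[N:3][CH2:5][N:4](C(F)(F)F)[C:7]1(C)C`

Taken from left to right as drawn, the one reaction is a 1,3-dipolar cycloaddition of a nitrile ylide to an imine and so is the other.

Same in both: the imine on the left-hand side, with two methyl groups on C7, a double bond from C7 to N4, and the trifluoromethyl group on N4. Its partner on that side is the nitrile ylide, with C9 triple-bonded to N3 and N3 bonded to the methylene end, C5. N3 carries a formal positive charge and C5 a formal negative one. The right-hand side of each member is one molecule, a five-membered ring running C7, C9, N3, C5, N4, with no formal charges. The new bonds there are C9-C7 and C5-N4, and these two close the ring. C7-N4 drops to a single bond. The triple bond between C9 and N3 is a double bond in the ring. The one changed group is the one on C9: a hydrogen in the hydrogen member, an ethyl group in the ethyl member. On both sides it sits directly on an atom whose bonds change: on the left, on the triple-bonded end of the ylide; on the right, on the ring carbon that holds the new C9-C7 bond.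

Two reaction energies within 1.0 kcal/mol of each other are too close to call; otherwise the more negative one is named as the lower; neither the kind of energy nor the level changes: each number is an electronic reaction energy at B3LYP-D3(BJ)/def2-SVP; right-hand side less left-hand side, taken between the separate, relaxed molecules of the two sides: that is either member's reaction energy; in the solvent model no structure is relaxed again: reactants and products stand as optimised in the gas phase.

In the gas phase the hydrogen member shows a reaction energy of -63.1 kcal/mol, the ethyl member one of -65.2 kcal/mol; the difference comes to 2.1 kcal/mol, and the lower value belongs to the ethyl member.

The reaction energies in a conductor-like polarizable continuum model of toluene are -61.5 kcal/mol (the hydrogen member) and -63.6 kcal/mol (the ethyl member); the two differ by 2.1 kcal/mol, with the ethyl member the lower.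

Run the ethyl member's reaction forwards and the hydrogen member's backwards, on paper: the energy of that exchange is the ethyl member's reaction energy less the hydrogen member's.

As the medium changes, the hydrogen member's reaction energy shifts by +1.6 kcal/mol, the ethyl member's by +1.6 kcal/mol; the difference is -2.1 kcal/mol both times: unchanged to the tenth.

In this class, where 41 pairs of 41 reactions are counted, a pair's difference changes by a median of 0.2 kcal/mol, against 0.9 kcal/mol for a reaction energy alone, both as sizes; in eight pairs out of ten the change is 0.3 kcal/mol or less; of 35 pairs with a lower member in the gas phase, that member is still the lower in the conductor-like model of toluene in 35, the other one in none, and the call is too close in none; that count includes this pair.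

Given a further pair from this class, carry the difference in the gas phase over unchanged; eight times out of ten the difference in the conductor-like model of toluene lies within 0.3 kcal/mol of that; the lower member stays the lower in 35 of 35 pairs that can be ranked; for a single reaction energy the median shift is 0.9 kcal/mol, two times the difference's 0.2 kcal/mol or more; the counts compare one setting with the other and give no verdict on the continuum model.

In this pair the difference is the same to the tenth at both settings, within the rule's 0.3 kcal/mol; the ranking is the same both times: the ethyl member lies lower in the gas phase and in the conductor-like model of toluene.

How often such an estimate holds was counted on some computed cases of the class; for further cases it may hold less often.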